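Two small molecules stand at the start. In `FC(F)[C:7]#[N+:4][CH2-:3]` the carbon C7 carries a difluoromethyl group and is triple-bonded to N4, which bears the formal positive charge; next to N4 stands C3, a methylene end with the formal negative charge. In `CCC[C:6]#[N:1]` the cyano carbon C6 carries a propyl chain, and N1, at the other end of the cyano group, carries no substituent.

The labels show which atoms meet: `FC(F)[C:7]#[N+:4][CH2-:3].CCC[C:6]#[N:1]>>CCC[C:6]1=[N:1][CH2:3][N:4]=[C:7]1C(F)F`. Two bonds form, C7-C6 and C3-N1. The drawn product holds a five-membered ring of C6, N1, C3, N4 and C7, with the propyl chain on C6, the difluoromethyl group on C7, and C3 as a methylene between N1 and N4.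

As drawn, from left to right, this step is a 1,3-dipolar cycloaddition of a nitrile ylide to a cyano group.

Where do the geometries come from? The saddle point and the minima on both sides were optimised at B3LYP-D3(BJ)/def2-SVP. Every other level in this account is a single point on those geometries.

How high is the saddle point at the level of the geometries? Unless something else is named, an energy here is an electronic energy at B3LYP-D3(BJ)/def2-SVP in the gas phase and a barrier is counted from the complex of the two partners. The calculation finds a barrier that comes to 15.8 kcal/mol in electronic energy above the complex of the two partners at B3LYP-D3(BJ)/def2-SVP in the gas phase.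

How much energy separates the two ends of the path? For the step from the two partners to the ring, the computed value is a reaction energy of -53.1 kcal/mol in electronic energy between the minima at the two ends of the path at B3LYP-D3(BJ)/def2-SVP in the gas phase.

What does a single point with the basis set changed give for this saddle point? The next level to take is B3LYP-D3(BJ)/6-31G(d), and there the calculation arrives at a barrier that comes to 14.7 kcal/mol in electronic energy above the complex of the two partners at B3LYP-D3(BJ)/6-31G(d)//B3LYP-D3(BJ)/def2-SVP in the gas phase. Set against B3LYP-D3(BJ)/def2-SVP, B3LYP-D3(BJ)/6-31G(d)//B3LYP-D3(BJ)/def2-SVP lowers the barrier, counted from the complex of the two partners, by 1.1 kcal/mol; both barriers are in electronic energy in the gas phase. Its counterpart for the two ends of the path is a reaction energy of -54.4 kcal/mol in electronic energy between the minima at the two ends of the path at B3LYP-D3(BJ)/6-31G(d)//B3LYP-D3(BJ)/def2-SVP in the gas phase.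

What remains is a level with another functional and another basis set, ωB97M-V/def2-TZVP. What does it give on these geometries? Its single points yield a barrier that comes to 15.8 kcal/mol in electronic energy above the complex of the two partners at ωB97M-V/def2-TZVP//B3LYP-D3(BJ)/def2-SVP in the gas phase. For the two ends of the path they yield a reaction energy of -57.5 kcal/mol in electronic energy between the minima at the two ends of the path at ωB97M-V/def2-TZVP//B3LYP-D3(BJ)/def2-SVP in the gas phase. Set against B3LYP-D3(BJ)/def2-SVP, ωB97M-V/def2-TZVP//B3LYP-D3(BJ)/def2-SVP moves the barrier, counted from the complex of the two partners, by 0.0 kcal/mol: the two values count as about the same; both barriers are in electronic energy in the gas phase.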